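The bonds at stake in `N#C[C:3]1(C#N)[CH2:6][N:4]1c1cccnc1>>N#C[C-:3](C#N)[N+:4](c1cccnc1)=[CH2:6]` are C3-C6, which breaks, and N4-C6, which rises to a double bond. As drawn, from left to right, this step is a ring opening of an aziridine to an azomethine ylide. The drawn reactant holds a three-membered ring. C3 carries two cyano groups, N4 carries a pyridine ring, and C6 is a methylene end. The link between C3 and N4 is present on both sides of the drawing. The opening question concerns the breaking bond: how long is C3-C6 at the transition state, compared with its length in the closed ring? The optimised structures have C3-C6 measuring 1.52 Å at the reactant end of the path and C3-C6 measuring 2.01 Å at the transition state. Length alone leaves open how much of the bonding has gone, and a measure of bond order is needed to address that. Here, the charges are IAO charges and the bond orders are of Wiberg's kind, in the IAO basis, at B3LYP-D3(BJ)/def2-SVP. How far along is C3-C6, and how much double-bond character does N4-C6 carry at that point? C3-C6 has covered 58% of the way to its product bond order at the transition state. The saddle point has C3-C6 with a bond order of 0.51 and N4-C6 with a bond order of 1.23. This is a central transition state, and the path runs in one stage. The product is drawn with a formal negative charge on C3, the atom bearing both cyano groups, so what does the calculation assign to that atom along the way? It places 0.05 e on C3 at the reactant end of the path and -0.04 e on C3 at the transition state. The remaining questions are energetic: how high is the barrier, and where does the step end? From this point, what follows is electronic energy at B3LYP-D3(BJ)/def2-TZVP on geometries from B3LYP-D3(BJ)/def2-SVP in the gas phase wherever nothing else is named, with each barrier counted from the reactant at its lowest located minimum. The climb comes out as a 25.6 kcal/mol barrier in electronic energy above the reactant at its lowest located minimum at B3LYP-D3(BJ)/def2-TZVP//B3LYP-D3(BJ)/def2-SVP in the gas phase. The step closes with a reaction energy in electronic energy between the separate, relaxed molecules of the two sides at B3LYP-D3(BJ)/def2-TZVP//B3LYP-D3(BJ)/def2-SVP in the gas phase that comes to -1.4 kcal/mol. With the geometries unchanged, a better level, ωB97M-V/def2-TZVP, gives this step a barrier of 33.1 kcal/mol. For steps of this kind ωB97M-V/def2-TZVP puts the reaction energy about 9 kcal/mol higher than B3LYP-D3(BJ)/def2-TZVP does, which would make it about +8 kcal/mol for this step. In electronic energy the step is therefore uphill, not downhill.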